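How do I read two reactions side by side, starting from nothing but their drawings?

Start with what goes in, one pair of molecules after the other: `N[CH:10]=[N+:8]=[CH-:13]` meets `C[CH2:3]O` in the first reaction, and `O[CH:5]=[CH2:4]` meets `[O:11]=[NH+:12][O-:1]` in the second reaction.

Take the first pair slowly. The left-hand molecule is a short chain of three atoms, C10, N8 and C13, linked by two double bonds in a row, with an amino group on C10. N8 carries a formal plus charge and C13 a formal minus charge, which cancel, and each of the two chain carbons bears one hydrogen. Its partner is ethanol: C3 is the carbon with the hydroxyl group and the methyl group, and H3 is one of the two hydrogens on C3. H3 takes its name from its carbon's label in the drawing, and a named hydrogen is your cue to look for that atom on the other side.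

Now look at that other side. The first reaction ends in `C[CH:3](O)[CH:10](N)[N:8]=[CH2:13]`, one molecule. Read it from the methyl end: the methyl group, C3 with its hydroxyl group, C10 with its amino group, N8, and C13 at the far end. Compare each atom with its old neighbours. C3 has parted from H3 and is now joined to C10. C13 now bears the former H3 as well as its old hydrogen, which makes it a methylene end on nitrogen. Written as bonds, C13-H3 forms, C10-C3 forms, and C3-H3 breaks. C10-N8 drops to a single bond, and the double bond on the far side of N8 remains. The formal charges are gone from the drawing. What stands at the end that was absent at the start is a link between two carbons, a carbon with four single bonds where the chain began, and a chain free of charges that finishes in a carbon-nitrogen double bond. The hydroxyl group and the amino group come through unchanged, and they now sit on neighbouring carbons. Count the bonds to hydrogen while you are here: four in the left-hand molecule, six in ethanol, ten on the right. One hydrogen has changed its carbon, and the count stays.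

Turn to the second pair. The left-hand molecule is ethenol, an enol: C5 bears a hydroxyl group and one hydrogen, and it is doubly bonded to C4, a methylene end. Its partner is a short chain of three heavy atoms, O11, N12 and O1. O11 is doubly bonded to N12, N12 bears a hydrogen and a formal plus charge, and O1 carries a formal minus charge. Three atoms from the chain and two atoms from the double bond are what meet here.

The second reaction ends in `O[CH:5]1[O:1][NH:12][O:11][CH2:4]1`, again one molecule, and this time a ring of five atoms. Walk round it: C5, O1, N12, O11, C4, and back to C5. It contains two carbons, two oxygens and one nitrogen, with the three heteroatoms in a row. The hydroxyl group stays on C5, the hydrogen stays on N12, and C4 still bears its two hydrogens. C4-O11 forms and C5-O1 forms, and these two bonds close the ring. C5-C4 drops to a single bond, and N12-O11 drops to a single bond. The formal charges are gone here too. Every connection of the left side remains on the right side: each end of the short chain has simply found a carbon of its own. Count the bonds to hydrogen again: four in ethenol, one in the short chain, five on the right, and all of them stay where they were.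

Now lay the two drawings next to each other. Each has two molecules going in and one coming out. Each left side has one molecule with a formal plus and a formal minus charge, and each right side has no charge at all. In each drawing two bonds form, and double bonds turn into single bonds.

With the two lists of changing bonds next to each other, one or more of the bonds that form or break in the first reaction end at a hydrogen atom, in the second reaction none does; both start from two molecules and end as one; the two are paired because their electronic barriers lie within 5.0 kcal/mol, their heavy atoms within three, they share no molecule and are not of one class.

The drawings part ways elsewhere too. The first reaction ends in an open chain and the second reaction in a ring. The first reaction brings seven heavy atoms, two of them nitrogen and one oxygen; the second reaction brings six, one of them nitrogen and three oxygen. Among the new bonds of the first reaction is a link between two carbons, and both new bonds of the second reaction join carbon to oxygen.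

Each barrier is counted from the separated molecules; all stand at ωB97M-V/def2-TZVP on geometries from B3LYP-D3(BJ)/def2-SVP in the gas phase. A frequency calculation at B3LYP-D3(BJ)/def2-SVP gives the zero-point and thermal terms; the temperature is 298.15 K.

From electronic energy to free energy, the first reaction's barrier in kcal/mol reads 29.7 (electronic energy), 28.8 (zero-point energy added), 28.0 (enthalpy), 40.8 (free energy, harmonic, 1 atm), 39.0 (free energy, low modes after Grimme, 1 M).

The second reaction's barrier in kcal/mol: electronic energy 30.4; with zero-point energy 31.9; enthalpy 30.8; free energy (harmonic, 1 atm) 43.4; free energy (low modes after Grimme, 1 M) 41.5.

On the left of each drawing stand two molecules, and on the right stands one.

From 1 atm to 1 M both free-energy barriers fall by 1.9 kcal/mol at 298.15 K (RT ln 24.46): in each reaction two molecules become one saddle point. Apart from the standard state, the last step moves the first reaction's barrier by about +0.2 and the second's by about 0.0 kcal/mol: the low modes' treatment after Grimme.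

In electronic energy the two barriers lie within 1.0 kcal/mol of each other; in free energy (low modes after Grimme, 1 M) the second reaction's is the higher by 2.5 kcal/mol. Step by step, the first reaction's barrier less the second's changes by -2.4 with zero-point energy, by +0.3 on the way to enthalpy, by +0.2 on the way to free energy and by +0.1 kcal/mol in the last step: together -1.8 kcal/mol, from -0.7 kcal/mol in electronic energy to -2.5 kcal/mol in free energy (low modes after Grimme, 1 M); a plus raises the first reaction's barrier against the second's. Of the four steps zero-point energy moves the gap most; that step leads in 57 of every 100 pairs of this kind (a hydrogen at the changing bonds in one reaction alone; both from two molecules to one) drawn as this one is, computed alike, in which one step leads at all. Adding zero-point energy moves the first reaction's barrier by -0.9 and the second reaction's by +1.5 kcal/mol: the first reaction's step is the lower by 2.4 kcal/mol.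

In ethanol, C3-H3 is the bond that breaks, and it sits on C3, the carbon that bears the hydroxyl group and the methyl group.

The first reaction has ten modes above 2,500 cm-1 in the two separate molecules and nine at the saddle point; the second has five and five; in both the first count equals the number of bonds to hydrogen atoms; the first reaction has one such mode fewer at its saddle point and one bond to hydrogen that breaks, C3-H3; the second reaction has none fewer and none that breaks.

With the bonds to hydrogen in both drawings counted apart from everything else, of the two zero-point steps the modes above 2,500 cm-1 give -4.7 in the first reaction and +0.2 kcal/mol in the second, 4.9 kcal/mol apart, the lower in the first reaction; all other modes together give +3.8 in the first and +1.3 kcal/mol in the second.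

In our pair a hydrogen changes its carbon in the first reaction alone, and the zero-point step is the lower where a hydrogen is among the atoms whose bonds form or break, as in 67 of 100 pairs of this kind; here every pair of the kind is counted, whichever step leads, and only the two zero-point steps are compared.

In the first reaction one stretch of a bond to hydrogen, a mode above 2,500 cm-1, is there in the two separate molecules and not at the saddle point: that of the bond that breaks; its zero-point energy comes off the barrier; all other modes together take back 2.5 kcal/mol of the 4.9 kcal/mol that the modes above 2,500 cm-1 put between the two zero-point steps.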